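Student: Can you walk me through this reaction, starting from the structures?

Tutor: Gladly. We begin with the drawing itself, labels and all: `C/[N+:3]([CH2-:1])=[CH:8]/[C:7](C)=O.C/[CH:6]=[CH:5]/CC#N>>C[N:3]1[CH2:1][C@@H:6](C)[C@H:5](CC#N)[C@@H:8]1[C:7](C)=O`.

Take the left-hand partner, `C/[N+:3]([CH2-:1])=[CH:8]/[C:7](C)=O`, atom by atom. C1 is a methylene end with a formal negative charge. It is bonded to N3, which carries a formal positive charge and a methyl group. N3 also has a double bond to C8. C8 bears one hydrogen and the carbonyl carbon C7, and C7 in turn bears a methyl group.

Now the right-hand partner, `C/[CH:6]=[CH:5]/CC#N`. Its carbon-carbon double bond joins C5 and C6. C6 bears a methyl group and one hydrogen. C5 bears one hydrogen and a methylene group that carries the cyano group.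

The product, `C[C:7](=O)[C@H:8]1[C@@H:5](CC#N)[C@H:6](C)[CH2:1][N:3]1C`, has a five-membered ring with one nitrogen in it. Compare the two sides and the changes can be read off. C8-C5 forms and C1-C6 forms, so two bonds form, and C5-C6 and N3-C8 each drop to a single bond. In the ring, the carbon with the cyano-bearing side chain is bonded to the carbon with the carbonyl substituent, and the methyl-bearing carbon is bonded to the methylene end.

As drawn, from left to right, this step is a 1,3-dipolar cycloaddition of an azomethine ylide to an alkene.

To follow the path, we need to fix what the numbers mean. What follows is electronic energy at B3LYP-D3(BJ)/def2-SVP in the gas phase, with each barrier counted from the complex of the two partners, wherever nothing else is named. Also, the charges are IAO charges and the bond orders are of Wiberg's kind, in the IAO basis.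

Keep your eye on the distances C8-C5 and C1-C6. The point at 3% of the stretch of the path in which the bonds change has an electronic energy at B3LYP-D3(BJ)/def2-SVP in the gas phase of 8.4 kcal/mol above the complex of the two partners, with 2.99 Å for C8-C5 (bond order 0.04), 2.73 Å for C1-C6 (0.07).

Where does the transition state lie? The transition state is reached at 38% of the stretch of the path in which the bonds change. Its shape in the calculation is endo, with methyl as the reference group on the alkene, and s-cis at the carbonyl group on C8.

How high is the climb to it? The calculation finds a barrier of 14.5 kcal/mol at B3LYP-D3(BJ)/def2-SVP in the gas phase, in electronic energy, above the complex of the two partners. Beside that figure stands a barrier of 17.8 kcal/mol at ωB97M-V/def2-TZVP//B3LYP-D3(BJ)/def2-SVP in the gas phase, in electronic energy, above the complex of the two partners.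

Do C1-C6 and C8-C5 change together or one after the other? Along the path C1-C6 changes before C8-C5. At what place on the stretch does each bond reach the middle of its change? C1-C6 reaches half of its change at 40% of the stretch of the path in which the bonds change, and C8-C5 reaches half of its change at 64% of that stretch. The path has a single stage.

Look again at C8-C5 and C1-C6 beyond the transition state. The point at 76% of the stretch of the path in which the bonds change has an electronic energy at B3LYP-D3(BJ)/def2-SVP in the gas phase of 3.2 kcal/mol below the complex of the two partners, with 2.17 Å for C8-C5 (bond order 0.62), 1.58 Å for C1-C6 (0.93).

At 76% of that stretch the path is not yet at its end: the energy there lies 30.8 kcal/mol above the minimum at the product end of the path. Over the step as drawn, the calculation gives a reaction energy of -34.0 kcal/mol at B3LYP-D3(BJ)/def2-SVP in the gas phase, in electronic energy, between the minima at the two ends of the path.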